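In `N#Cc1ccc(C[C:6][F:5])cc1.CC[SiH3:8]>>CC[SiH2:8][C@H:6](Cc1ccc(C#N)cc1)[F:5]`, C6-Si8 and C6-H8 form and Si8-H8 breaks. The step drawn here, read from left to right, is an insertion of a singlet carbene into the Si-H bond of a hydrosilane. Partner A is `N#Cc1ccc(C[C:6][F:5])cc1`, which bears F5 and C6, and partner B is `CC[SiH3:8]`, which bears H8 and Si8. C6 carries F5 and a methylene group that leads to a benzene ring with a cyano group opposite the chain. Si8 carries an ethyl group and two hydrogens besides H8. H8 passes from Si8 to C6, and C6 ends with four substituents: Si8, the former H8, F5 and the methylene carbon. Three questions stand open. How far have the three bonds come at the saddle point, which partner gives electrons to the other, and how high is the climb?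

The optimised saddle point shows lengths of 2.50 Å for C6-Si8 and 1.94 Å for C6-H8 and 1.52 Å for Si8-H8 at the transition state. The path opens with an Si8-H8 distance of 1.50 Å at the reactant end of the path and closes with a C6-Si8 distance of 1.92 Å at the product end of the path and a C6-H8 distance of 1.11 Å. The saddle point has a single imaginary frequency of 154i cm-1. Which bonds stretch along this mode? C6-Si8 makes up 47% of the stretching of the three forming and breaking bonds in the imaginary mode, C6-H8 makes up 53% of the stretching of the three forming and breaking bonds in the imaginary mode, and Si8-H8 makes up 1% of the stretching of the three forming and breaking bonds in the imaginary mode. Bond orders are Wiberg bond orders in the IAO basis and charges are IAO charges, at B3LYP-D3(BJ)/def2-SVP. How far has each bond travelled by this measure? C6-Si8 has covered 24% of the way to its product bond order at the transition state, C6-H8 has covered 17% of the way to its product bond order, and Si8-H8 has covered 18% of the way to its product bond order. Si8-H8 and C6-H8 are about equally far along at the transition state. The three forming and breaking bonds have made 20% of their change in bond order on average at the transition state, and this is an early transition state. The path runs in two stages through a single transition state, with no minimum between them.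

Which way does charge run between the partners? Partner B has given up 0.07 e of charge at the transition state, and partner A has taken up 0.07 e of charge at the transition state. Atom by atom, the path starts from Si8 with a charge of 0.63 e at the reactant end of the path and reaches Si8 with a charge of 0.69 e at the transition state. Energies are given in free energy (harmonic, 1 M) at PBE0-D3(BJ)/def2-TZVP//B3LYP-D3(BJ)/def2-SVP in the gas phase and a barrier is counted from the complex of the two partners, unless something else is named. For the frontier orbitals, the gap from the HOMO of partner B to the LUMO of partner A at B3LYP-D3(BJ)/def2-SVP, 5.7 eV, is smaller than the gap from the HOMO of partner A to the LUMO of partner B at B3LYP-D3(BJ)/def2-SVP, 7.7 eV. What does it cost to bend each partner into shape? The electronic distortion energy of partner B at B3LYP-D3(BJ)/def2-SVP in the gas phase, 2.3 kcal/mol, is larger than that of partner A, 0.9 kcal/mol. The calculation gives an electronic interaction energy of -8.8 kcal/mol between the two distorted partners at the transition state at B3LYP-D3(BJ)/def2-SVP in the gas phase. How high is the barrier, then? The step has a 1.8 kcal/mol barrier in free energy (harmonic, 1 M) above the complex of the two partners at PBE0-D3(BJ)/def2-TZVP//B3LYP-D3(BJ)/def2-SVP in the gas phase. Where does it end? The step closes with a reaction energy of -74.9 kcal/mol in free energy (harmonic, 1 M) between the minima at the two ends of the path at PBE0-D3(BJ)/def2-TZVP//B3LYP-D3(BJ)/def2-SVP in the gas phase.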